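`[CH2:2]=[NH+:1][CH2-:5].COC(=O)O[CH:7]=[CH2:6]>>COC(=O)O[C@H:7]1[CH2:5][NH:1][CH2:2][CH2:6]1`

`[CH2:2]=[NH+:1][CH2-:5].CC(C)(C)[CH:7]=[CH2:6]>>CC(C)(C)[C@@H:7]1[CH2:5][NH:1][CH2:2][CH2:6]1`

Taken from left to right as drawn, the one reaction is a 1,3-dipolar cycloaddition of an azomethine ylide to an alkene and so is the other.

The single change between the two structures is the group on C7. In the methoxycarbonyloxy member an oxygen atom of that group is bonded to C7; in the tert-butyl member the quaternary carbon of that group is bonded to C7. The left-hand side of each reaction holds two separate molecules. One is the azomethine ylide, a chain of C2, N1 and C5 with a double bond C2-N1, a positive formal charge on N1 and a negative formal charge on C5. The other is the alkene, whose double bond C6-C7 joins the terminal methylene carbon C6 to C7. The right-hand side of each reaction holds one uncharged molecule, a saturated five-membered ring of the atoms N1, C2, C6, C7 and C5. Two new bonds close this ring: C2-C6 forms and C5-C7 forms. C2-N1 drops to a single bond, C6-C7 drops to a single bond, and the formal charges on N1 and C5 are gone. The changed group sits directly on C7, an atom whose bonds change: on an alkene carbon on the left-hand side, and on the ring carbon bonded to C5 and C6 on the right-hand side.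

Either member's reaction energy is a difference between the separate, relaxed molecules of the two sides: right-hand side less left-hand side; only the level changes; the reaction energies stay electronic and in the gas phase; lower means more negative or less positive, and a lower member is named only where the two differ by more than 1.0 kcal/mol; the structures of reactants and products were optimised once, at B3LYP-D3(BJ)/def2-SVP, and both levels use them. At B3LYP-D3(BJ)/def2-SVP the reaction energy of the methoxycarbonyloxy member is -67.6 kcal/mol and that of the tert-butyl member -65.5 kcal/mol, so that the methoxycarbonyloxy member lies 2.1 kcal/mol lower. The reaction energies at B3LYP-D3(BJ)/def2-TZVP are -62.4 kcal/mol (the methoxycarbonyloxy member) and -59.6 kcal/mol (the tert-butyl member): the methoxycarbonyloxy member is lower in reaction energy by 2.8 kcal/mol. Run the tert-butyl member's reaction forwards and the methoxycarbonyloxy member's backwards, on paper: the energy of that exchange is the tert-butyl member's reaction energy less the methoxycarbonyloxy member's. Putting B3LYP-D3(BJ)/def2-TZVP in place of B3LYP-D3(BJ)/def2-SVP shifts the methoxycarbonyloxy member's reaction energy by +5.2 kcal/mol and the tert-butyl member's by +5.9 kcal/mol; with its sign, the difference is +2.1 kcal/mol before and +2.8 kcal/mol after the change, 0.7 kcal/mol apart. For 381 pairs from 354 reactions of the class, by size, reaction energies shift by 6.7 kcal/mol in the median and differences change by 0.5 kcal/mol; eight in ten differences change by no more than 1.1 kcal/mol; a lower member can be named at B3LYP-D3(BJ)/def2-SVP in 298 pairs: at B3LYP-D3(BJ)/def2-TZVP the same member is lower in 260, the other in none, and the call is too close in 38; that count includes this pair. If the pair is a new one of this class, the difference at B3LYP-D3(BJ)/def2-SVP is kept as the estimate at B3LYP-D3(BJ)/def2-TZVP, with 1.1 kcal/mol either way covering eight cases out of ten; in 260 of the 298 ranked pairs the lower member stays the same; single reaction energies are shifted at least twice as much, 6.7 kcal/mol against 0.5 kcal/mol in the median; what is measured is the change of level, not the error of either level. Carried over unchanged, this pair's difference would be off by 0.7 kcal/mol, within the 1.1 kcal/mol allowed; at B3LYP-D3(BJ)/def2-SVP as at B3LYP-D3(BJ)/def2-TZVP, the lower reaction energy belongs to the methoxycarbonyloxy member.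

How often such an estimate holds was counted on some computed cases of the class; for further cases it may hold less often.

The reaction energies are better taken from ωB97M-V/def2-TZVP, which on the same geometries gives -74.8 kcal/mol for the methoxycarbonyloxy member and -72.1 kcal/mol for the tert-butyl member.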